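I start with what is drawn. The first molecule, `[cH:8]1[cH:6][cH:7]o[cH:4]1`, is a five-membered ring with one oxygen. C7 and C4 are the two carbons next to that oxygen, and C6 and C8 lie between them. The second molecule, `O=C1C=CC(=O)[C:1](Br)=[CH:9]1`, is a six-membered ring with two carbonyl groups. C1 carries the bromine and sits next to one carbonyl carbon. C9 carries a hydrogen and sits next to the other carbonyl carbon.

Now the bonds. C7-C1 forms and C4-C9 forms. C7-C6 drops to a single bond, and C8-C4 drops to a single bond. C6-C8 rises to a double bond. C1-C9 drops to a single bond. The reacting atoms form a ring of six at the saddle point, and the approach is exo. The product is `O=C1C=CC(=O)[C@]2(Br)[C@H]3C=C[C@H](O3)[C@H]12`, with the oxygen as a bridge and the bromine on a carbon that has four non-hydrogen neighbours.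

How high is the climb? The forecaster reasoned that the two carbonyl groups and the bromine pull electron density from the reacting double bond, so the two partners should be well paired. It reasoned that the oxygen-containing ring would have to give up its cyclic stabilization on the way. The bromine on C1 was expected to add somewhat to the barrier and to take somewhat from the energy released. The reaction energy should therefore be negative but limited by that same lost stabilization.

I fix the convention now: energies are given in electronic energy at ωB97M-V/def2-TZVP//B3LYP-D3(BJ)/def2-SVP in the gas phase, unless something else is named, and a barrier is counted from the separated molecules. For this saddle point I get a barrier in electronic energy above the separated molecules at ωB97M-V/def2-TZVP//B3LYP-D3(BJ)/def2-SVP in the gas phase that comes to 16.9 kcal/mol. On the height, the blind forecast of 17.0 kcal/mol for the barrier in electronic energy above the separated molecules at ωB97M-V/def2-TZVP//B3LYP-D3(BJ)/def2-SVP in the gas phase lies 0.1 kcal/mol over the calculated value and counts as a hit. The blind forecast of -13.0 kcal/mol for the reaction energy in electronic energy between the separate, relaxed molecules of the two sides at ωB97M-V/def2-TZVP//B3LYP-D3(BJ)/def2-SVP in the gas phase lies 1.4 kcal/mol under the calculated value and counts as a hit.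

That number is only one way to quote the same saddle point. I go on kind by kind. With the vibrations at rest counted in, going from electronic energy to electronic energy with zero-point energy at B3LYP-D3(BJ)/def2-SVP in the gas phase raises the barrier, counted from the separated molecules, by 1.1 kcal/mol. Next, going from electronic energy to enthalpy at B3LYP-D3(BJ)/def2-SVP in the gas phase moves the barrier, counted from the separated molecules, by 0.6 kcal/mol, which counts as about the same.

Now the next kind. The same saddle point then has a barrier in free energy (harmonic, 1 atm) above the separated molecules at ωB97M-V/def2-TZVP//B3LYP-D3(BJ)/def2-SVP in the gas phase that comes to 31.1 kcal/mol. The free energy of activation is the free energy of the saddle point minus that of the starting molecules, and it is the quantity that enters a rate constant. I change the treatment of the low modes and find a barrier in free energy (low modes after Grimme, 1 atm) above the separated molecules at ωB97M-V/def2-TZVP//B3LYP-D3(BJ)/def2-SVP in the gas phase that comes to 31.5 kcal/mol. I change the standard state and keep the harmonic treatment, and I find a barrier in free energy (harmonic, 1 M) above the separated molecules at ωB97M-V/def2-TZVP//B3LYP-D3(BJ)/def2-SVP in the gas phase that comes to 29.2 kcal/mol. With both changes made, the saddle point has a barrier in free energy (low modes after Grimme, 1 M) above the separated molecules at ωB97M-V/def2-TZVP//B3LYP-D3(BJ)/def2-SVP in the gas phase that comes to 29.6 kcal/mol.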